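The groups next to the metal come first, and the whole step can be read from them: `[Rh+2:3]<-1<-2<-3<-4(<-[c]5(C)[c]4(C)[c-]1(C)[c]3([c]25C)C)(<-[n:1]1c(NC2CCCCC2)[nH]c(cc1-c1ccc2[nH]ncc2[cH:6]1)=O)[O:5]C(=[O:2])C(C)(C)C>>[Rh+2:3]<-1<-2<-3<-4<-5(<-[O:5]=C([OH:2])C(C)(C)C)(<-[c]6(C)[c]5(C)[c-]2(C)[c]3([c]64C)C)[c:6]2c3cn[nH]c3ccc2-c2[n:1]1c([nH]c(=O)c2)NC1CCCCC1`. An arrow in the drawing marks a ligand atom that lends electrons to the metal, and neighbouring carbons with arrows are held side-on as one unit. In the starting complex Rh3 carries pentamethylcyclopentadienyl and pivalate. The neural network potential OrbMol v2 yielded both geometries and energies. A further donor completes the set: N1, a nitrogen of a pyrimidinone ring. That ring carries a cyclohexylamino group on the carbon beside N1, a carbonyl group, and an indazole on its other carbon next to N1. The indazole supplies the reacting site, for C6 and its hydrogen H6 lie on the benzene part of that fused system, between the carbon joined to the pyrimidinone and the ring fusion. The pivalate reaches the metal through O5 and keeps O2 as its carbonyl oxygen, with a tertiary butyl group at the far end. The system carries one positive charge in all, with no counterion.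

By the drawing, Rh3-C6 and H6-O2 form, and C6-H6 breaks. What happens here is a carbon-hydrogen cleavage at rhodium in which a bound carboxylate takes the hydrogen. The end form therefore has a new metallacycle, closed through N1 and C6, and pivalic acid held on the metal through O5, with the former H6 now on O2.

The drawing leaves the shape of this path open. Does C6 already lie against the metal before H6 departs? At the start C6 touches Rh3, although the drawing gives no bond. Rh3-C6 is 2.56 Å in the first minimum, 2.21 Å at the saddle and 2.03 Å in the second minimum. How far along is the transfer of H6 at the transition state? C6-H6 goes from 1.09 Å in the first minimum to 1.34 Å at the saddle point. H6-O2 passes from 1.31 Å in the transition structure to 0.98 Å in the second minimum. What line does H6 follow between its old and new partners? The angle C6-H6-O2 measures 163° at the transition state. Does the pivalate keep its hold through O5 across the step? Rh3-O5 is 2.07 Å in the first minimum, 2.13 Å at the saddle and 2.17 Å in the second minimum. What angle does the new metallacycle span at the metal? At the saddle point the angle N1-Rh3-C6 is 76°, in the second minimum 77°. How do O5 and C6 stand to one another at the metal? The angle O5-Rh3-C6 measures 101° at the transition state.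

The energies come last. OrbMol v2 imitates ωB97M-V/def2-TZVPD; a small network taught at that level on like steps corrected its electronic energies. The electronic energies contain no zero-point energy, and a hydrogen moves in this step. Barriers start from the starting minimum, in gas-phase electronic energy. The path crosses a saddle point 7.5 kcal/mol above the start. The barrier comes from one starting conformer. The barrier is counted from the form with one free carboxylate arm, not from the chelate. Counted from the start, the final form is 7.8 kcal/mol lower. Only this one step of the cycle was computed.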